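`C[c:4]1[n:1][n:11][cH:9][n:3][n:2]1.CS[C:5]#[C:6]C>>CS[C:5]1=[C:6](C)[C@:4]2(C)[N:1]=[N:11][C@H:9]1[N:3]=[N:2]2`

`C[c:4]1[n:1][n:11][cH:9][n:3][n:2]1.CC[C:5]#[C:6]C>>CC[C:5]1=[C:6](C)[C@@:4]2(C)[N:1]=[N:11][C@@H:9]1[N:3]=[N:2]2`

As drawn, from left to right, either reaction is a Diels-Alder reaction of an azine with an alkyne.

The methylthio member and the ethyl member share one azine, a methyl-substituted tetrazine, whose six-membered ring holds four nitrogen atoms and two carbon atoms. Around the ring the atoms run C4, N1, N11, C9, N3, N2; C4 bears a methyl group and C9 a hydrogen. The partner in each member is an internal alkyne, with C5 triple-bonded to C6 and a methyl group on C6. In both members C4-C6 and C9-C5 form, and the alkyne spans the ring between C4 and C9. No bond breaks outright as drawn: C4-N1, C4-N2, N3-C9 and N11-C9 drop to single bonds, N1-N11 and N2-N3 rise to double bonds, and C6-C5 changes from a triple to a double bond. The one changed group stands on C5: the methylthio member has a methylthio group there, attached through sulfur, and the ethyl member has an ethyl group, attached through its methylene carbon. C5 gains the new bond C9-C5, and the changed group sits directly on this reacting atom. Each product is bicyclic, with C4 and C9 as bridgeheads joined by three bridges: the N1-N11 azo unit, the N2-N3 azo unit and the C6-C5 alkene.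

Two barriers that lie 1.0 kcal/mol or less apart count as too close to call; the zero of both barriers is the separated molecules; the kind of energy and the level stay the same throughout: electronic energy, at B3LYP-D3(BJ)/def2-SVP; the energies in both media rest on the geometries optimised in the gas phase. In the gas phase, the methylthio member has a barrier of 15.0 kcal/mol and the ethyl member one of 14.7 kcal/mol; the gap, 0.3 kcal/mol, is too close to call. In a conductor-like polarizable continuum model of acetonitrile the barrier is 15.8 kcal/mol for the methylthio member and 14.3 kcal/mol for the ethyl member: the two lie 1.5 kcal/mol apart, and the ethyl member has the lower barrier. The methylthio member's barrier moves by +0.8 kcal/mol from the gas phase to the conductor-like model of acetonitrile, the ethyl member's by -0.4 kcal/mol; the gap between the two, counted as the ethyl member's barrier less the methylthio member's, changes from -0.3 kcal/mol to -1.5 kcal/mol, by 1.2 kcal/mol. Across 100 counted pairs of 84 reactions in this class, by size, the median move is 0.3 kcal/mol for a barrier and 0.4 kcal/mol for a gap, and eight gaps of ten move by 0.9 kcal/mol or less; where the gap is called in the gas phase, in 46 pairs, the order holds in the conductor-like model of acetonitrile in 33, turns in 1 and is too close to call in 12; this pair is one of those counted. With a further pair of the class in view, the estimate of the gap in the conductor-like model of acetonitrile is the gap in the gas phase, to within 0.9 kcal/mol in eight cases of ten; a barrier by itself moves by 0.3 kcal/mol in the median, no further than a gap (0.4 kcal/mol); these numbers leave aside how near the continuum model comes to the truth. With 1.2 kcal/mol, the move of this pair's gap lies beyond the allowance of 0.9 kcal/mol; and an order that cannot be called in the gas phase is called in the conductor-like model of acetonitrile: the lower barrier is the ethyl member's.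

How often such an estimate holds was counted on some computed cases of the class; for further cases it may hold less often.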